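`F[C:7]1=[CH:3][C@@H:4](c2ccccc2)[N:6]=[N:9][CH2:2]1`

Let us put the ring on the board and read it slowly, one atom at a time. A fluorine sits on C7, a phenyl group sits on C4, and C2 is a methylene carbon. C3 carries one hydrogen and stands between C7 and C4. C4 also carries one hydrogen, and it is bonded to C3, to N6 and to the phenyl group. C7 is bonded to C3 and to C2, so the carbon with the fluorine neighbours the methylene carbon. The step as drawn is `F[C:7]1=[CH:3][C@@H:4](c2ccccc2)[N:6]=[N:9][CH2:2]1>>F[C:7](/[CH:3]=[CH:4]/c1ccccc1)=[CH2:2].[N:6]#[N:9]`.

Apart from the phenyl group, the reactant has one ring, and that ring has six members. Going round it we meet C7, C3, C4, N6, N9 and C2, and then we are back at C7. The drawing has a carbon-carbon double bond between C7 and C3 and a nitrogen-nitrogen double bond between N6 and N9. As drawn, from left to right, this step is a retro-Diels-Alder loss of dinitrogen from a 3,6-dihydropyridazine to a diene.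

Now we list what has to change. C4-N6 breaks, and C2-N9 breaks. C3-C7 drops to a single bond. C4-C3 rises to a double bond, and C7-C2 rises to a double bond. N9-N6 rises to a triple bond. On the right of the arrow we have dinitrogen and the diene, with the fluorine still on C7, the phenyl group still on C4, and C2 now a terminal methylene carbon.

That leaves us with some open questions. Where on the path does the transition state lie? How high is it? Do C4-N6 and C2-N9 change together or one after the other?

We need two conventions on the board. Throughout, energies are given in electronic energy at B3LYP-D3(BJ)/def2-SVP in the gas phase, unless something else is named, and a barrier is counted from the minimum at the reactant end of the path. For the bonds, the bond orders are of Wiberg's kind, in the IAO basis and the charges are IAO charges.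

We take a point on the climb and look at the two bonds to nitrogen. 26% into the stretch of the path in which the bonds change, the electronic energy at B3LYP-D3(BJ)/def2-SVP in the gas phase stands at 6.2 kcal/mol above the minimum at the reactant end of the path; C4-N6 is 1.86 Å long (bond order 0.58), C2-N9 is 1.70 Å long (0.71).

Now the height. The calculation gives a 6.2 kcal/mol barrier in electronic energy above the minimum at the reactant end of the path at B3LYP-D3(BJ)/def2-SVP in the gas phase. The same climb comes out as a 9.9 kcal/mol barrier in electronic energy above the minimum at the reactant end of the path at ωB97M-V/def2-TZVP//B3LYP-D3(BJ)/def2-SVP in the gas phase.

And the position of the saddle point? In the calculation, the transition state lies at 27% of the stretch of the path in which the bonds change. Judged by how far the bond changes have come, the transition state is early. How many stages do we have to draw? The path has a single stage.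

We turn to the two bonds that break, and we ask where each one reaches its midpoint. C4-N6 is half changed at 34% of the stretch of the path in which the bonds change, and C2-N9 is half changed at 41% of that stretch.

Now we move on along the stretch and look once more at the same two bonds to nitrogen, with the atoms of the dinitrogen unit in view. 98% into the stretch of the path in which the bonds change, the electronic energy at B3LYP-D3(BJ)/def2-SVP in the gas phase stands at 28.4 kcal/mol below the minimum at the reactant end of the path; C4-N6 is 2.47 Å long (bond order 0.05), C2-N9 is 2.51 Å long (0.06). At 98% of that stretch the path is not yet at its end: the energy there lies 11.2 kcal/mol above the minimum at the product end of the path. For the step as drawn, the calculation gives a reaction energy in electronic energy between the minima at the two ends of the path at B3LYP-D3(BJ)/def2-SVP in the gas phase that comes to -39.6 kcal/mol.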